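Question: for the step `C[CH3:1].[H]/N=[C:7](\C)[NH2:2]>>[H]/N=[C:7](\C)[CH2:1]C.[NH3:2]`, what barrier does each of two calculations give, and what is to be allowed for on a next step of its class? C1 of ethane carries a methyl group and two further hydrogens besides H1, while C7 of acetamidine carries a methyl group, an imino group and the amino nitrogen N2, which bears two hydrogens. A class here gathers steps in which the same bonds change; in this step a carbon-carbon bond forms, a hydrogen-nitrogen bond forms, a carbon-hydrogen bond breaks and a carbon-nitrogen bond breaks; its fellow members are steps that start from two molecules, from a public data set, recomputed here. The sorting looks at the changing bonds and at which of them share an atom, at nothing beyond in the molecules; the members hold up to 10 non-hydrogen atoms. Ethane is a saturated hydrocarbon and acetamidine a neutral amidine; neither molecule carries a formal charge and neither holds a ring. The reacting atoms are C1 and H1 of ethane, N2 and C7 of acetamidine. Two bonds break, C1-H1 and C7-N2, and two form, C7-C1 and N2-H1. H1 leaves carbon for nitrogen, while C7 exchanges its amino nitrogen for a carbon of ethane. At the transition state these reacting atoms form a ring of four atoms. The new bonds leave C7 bearing an ethyl group beside its methyl and imino groups, in an imine, and N2 bearing three hydrogens, as ammonia. Electronic energies in the gas phase, barriers from the separated molecules; both levels on geometries from B3LYP-D3(BJ)/def2-SVP. Between B3LYP-D3(BJ)/def2-SVP and ωB97M-V/def2-TZVP this step's barrier moves by +5.3 kcal/mol: from 79.7 kcal/mol to 85.0 kcal/mol. Among the 130 steps of its class computed alike the median move is +4.6 kcal/mol; between +3.1 kcal/mol and +6.4 kcal/mol lie eight of ten: this step lies inside that span. For a next step computed alike expect the barrier at ωB97M-V/def2-TZVP within 1.8 kcal/mol of its barrier at B3LYP-D3(BJ)/def2-SVP plus the class's median: eight of ten or more of the counted steps lay inside. This step's own barriers, 79.7 kcal/mol at B3LYP-D3(BJ)/def2-SVP and 85.0 kcal/mol at ωB97M-V/def2-TZVP, differ by 5.3 kcal/mol; once the median is added the distance is 0.7 kcal/mol (the sum: 84.3 kcal/mol): within the allowance. This step is one of the 130 steps counted.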